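The bonds to be made in `O=c1o[cH:8][cH:9][cH:1][cH:3]1.CN(C)C(=O)[C:4](C)=[CH2:7]>>CN(C)C(=O)[C@:4]1(C)[C@H:8]2OC(=O)[C@H:3]([CH:1]=[CH:9]2)[CH2:7]1` are C3-C7 and C8-C4, and the drawing marks none as broken. The step drawn here, read from left to right, is a Diels-Alder reaction of a 2-pyrone with an alkene. The pyrone `O=c1o[cH:8][cH:9][cH:1][cH:3]1` is a six-membered ring of five carbons and one oxygen, a cyclic ester in which the ring oxygen is bonded to the carbonyl carbon. The four remaining ring carbons, C8, C9, C1 and C3, each carry one hydrogen and run from one end of the ester to the other: C8 is bonded to the ring oxygen and C3 to the carbonyl carbon. C9-C8 and C3-C1 are drawn as double bonds, with C1-C9 as the single bond between them. The alkene `CN(C)C(=O)[C:4](C)=[CH2:7]` has its double bond C7-C4 between a methylene end, C7, and C4, which bears a methyl group and the dimethylamide group. C3 of the pyrone meets the methylene end, and C8 meets the substituted carbon C4. C9-C8, C3-C1 and C7-C4 each drop to a single bond, and C1-C9 rises to a double bond. The product `CN(C)C(=O)[C@:4]1(C)[C@H:8]2OC(=O)[C@H:3]([CH:1]=[CH:9]2)[CH2:7]1` has a new six-membered carbon ring, C3, C7, C4, C8, C9 and C1, bridged from C8 to C3 by the ester. In it C4 bears C7, C8, the methyl group and the amide carbonyl carbon, with no hydrogen; C8 bears hydrogen, the ester oxygen, C4 and C9; C3 bears hydrogen, the ester carbonyl carbon, C7 and C1. Both barriers are electronic energies in the gas phase, counted from the separated molecules, on geometries from B3LYP-D3(BJ)/def2-SVP. +4.8 kcal/mol: by so much this step's barrier moves from B3LYP-D3(BJ)/def2-SVP, 17.3 kcal/mol, to B3LYP-D3(BJ)/def2-TZVP, 22.1 kcal/mol. For that change the class's median is +4.8 kcal/mol over 180 steps computed alike; eight of ten lie between +4.0 kcal/mol and +6.1 kcal/mol; this step lies inside that span. For a next step computed alike expect the barrier at B3LYP-D3(BJ)/def2-TZVP within 1.3 kcal/mol of its barrier at B3LYP-D3(BJ)/def2-SVP plus the class's median: eight of ten or more of the counted steps lay inside. Left as it stands, this step's 17.3 kcal/mol at B3LYP-D3(BJ)/def2-SVP lies 4.8 kcal/mol from its barrier at B3LYP-D3(BJ)/def2-TZVP; once the median is added the distance is 0.0 kcal/mol (the sum: 22.1 kcal/mol): within the allowance. This step is itself among the 180 steps counted.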